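The forecaster thought of a cycloaddition as soon as it saw the two molecules, with the five-membered oxygen ring as the diene and the nitro-bearing alkene as the partner that adds across it. The whole change, with the labels that are used from here on, is `N#C[c:5]1[cH:9][cH:8]o[cH:3]1.C/[CH:2]=[CH:1]/[N+](=O)[O-]>>C[C@H:2]1[C@@H:8]2O[C@@H:3]([C:5](C#N)=[CH:9]2)[C@@H:1]1[N+](=O)[O-]`.

Who is who? In the names kept below, partner A is `N#C[c:5]1[cH:9][cH:8]o[cH:3]1`, which bears C3, C5, C8 and C9, and partner B is `C/[CH:2]=[CH:1]/[N+](=O)[O-]`, which bears C1 and C2. The cyano group stands on C5, next to C3. The nitro group stands on C1 and the methyl group on C2. Two new bonds are needed, C8-C2 and C3-C1, and with them the reacting atoms close a ring of six atoms at the transition state, in the exo arrangement.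

How hard should the step be? The forecaster reasoned that both molecules carry a group that pulls electrons away, so that it expected neither to serve as a good giver of electrons. It also argued that the special stability of the oxygen ring would have to be given up on the way. The forecaster concluded that the climb should be a demanding one.

Which of the two new bonds should be the tighter at the saddle point? The forecaster mistook the carbon with the nitro group for the electron-seeking end of the alkene, which in a nitroalkene is the far carbon, here C2, and so reasoned that the nitro-bearing carbon should bond most tightly. On that mistaken premise, the methyl-bearing carbon was thought to be the reluctant end. The forecaster therefore expected C3-C1 to be the closer contact and C8-C2 the stretched one.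

Where along the way should the saddle point lie? The forecaster argued that two deactivated reactants and a bridged product would balance each other. It expected a saddle point about midway between the two sides.

Now the geometry. For the bond at the methyl-bearing carbon, the optimised saddle point has a C8-C2 distance of 2.06 Å at the transition state. On this contact, the forecast of 2.48 Å for C8-C2 is 0.42 Å longer than the calculated value.

The bond at the nitro-bearing carbon comes next. Here the structure shows a C3-C1 distance of 2.14 Å. The forecast of 2.12 Å for C3-C1 is 0.02 Å shorter than the calculated value and counts as a hit. Set side by side, C3-C1 at the transition state, 2.14 Å, is longer than C8-C2, 2.06 Å. The forecast that C3-C1 would be the closer contact does not hold. Once the ring is closed, the two contacts end as a C8-C2 distance of 1.57 Å at the product end of the path and a C3-C1 distance of 1.55 Å.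

How far have the bonds come at that point? A word on the measures: the charges are IAO charges and the bond orders are of Wiberg's kind, in the IAO basis, at B3LYP-D3(BJ)/def2-SVP. By these measures, C8-C2 has covered 50% of the way to its product bond order at the transition state, and C3-C1 has covered 42% of the way to its product bond order. Over the pair, the two forming bonds have made 46% of their change in bond order on average. The calculation also finds a synchronicity of 0.92 at the transition state, and along the path the bonds change in one stage. As to the place of the saddle point, the blind forecast that the transition state would be central holds: this is a central transition state.

What do the frontier orbitals say about the pairing? Among the orbital energies, the gap from the HOMO of partner B to the LUMO of partner A at B3LYP-D3(BJ)/def2-SVP, 6.8 eV, is larger than the gap from the HOMO of partner A to the LUMO of partner B at B3LYP-D3(BJ)/def2-SVP, 4.8 eV.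

What remains is the energy. The convention comes before any value: energies are given in electronic energy at ωB97M-V/def2-TZVP//B3LYP-D3(BJ)/def2-SVP in the gas phase, unless something else is named, and a barrier is counted from the separated molecules. For the overall change the result is a reaction energy of -12.9 kcal/mol in electronic energy between the separate, relaxed molecules of the two sides at ωB97M-V/def2-TZVP//B3LYP-D3(BJ)/def2-SVP in the gas phase. Does the medium matter for the climb? For the polar medium, going from the gas phase to the SMD (solvation model based on density) continuum model of acetonitrile at B3LYP-D3(BJ)/def2-SVP, in electronic energy, moves the barrier, counted from the separated molecules, by 0.9 kcal/mol, which counts as about the same. The height itself was evaluated with several methods: on the geometries optimised at B3LYP-D3(BJ)/def2-SVP, the saddle point's and those of the minima on both sides, the barrier in electronic energy above the separated molecules in the gas phase comes to 18.4 kcal/mol at B3LYP-D3(BJ)/def2-SVP, 17.5 kcal/mol at B3LYP-D3(BJ)/6-31G(d), 22.6 kcal/mol at B3LYP-D3(BJ)/def2-TZVP, 24.2 kcal/mol at ωB97X-D/def2-TZVP and 21.8 kcal/mol at ωB97M-V/def2-TZVP. Against the last of these values, the blind forecast of 22.5 kcal/mol for the barrier in electronic energy above the separated molecules at ωB97M-V/def2-TZVP//B3LYP-D3(BJ)/def2-SVP in the gas phase lies 0.7 kcal/mol over the calculated value and counts as a hit.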